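`O=[C:5]1[CH:7]=[CH:4][C@@:8]1(F)c1ccco1`

Notes on one ring opening, for later. Start with the groups. C8 carries a fluorine and a furan ring, the furan joined through the carbon next to its oxygen. C8 also has C5 and C4 as neighbours, so four different groups sit on it and it is a stereocentre. C5 is the carbonyl carbon and bonds to C8 and C7. C7 and C4 each carry one hydrogen, and the ring's double bond joins them. The ring has four members, all carbon: a cyclobutenone. The drawn reaction is `O=[C:5]1[CH:7]=[CH:4][C@@:8]1(F)c1ccco1>>O=[C:5]=[CH:7]/[CH:4]=[C:8](/F)c1ccco1`.

Now compare the two sides atom by atom. The right side has no four-membered ring: the same carbons form an open chain running from C5 through C7 and C4 to C8. One ring bond has to go, and the gap in the chain lies between C5 and C8. C5-C8 breaks. No new bond appears between atoms that were apart; the rest of the change is bond order. C5-C7 rises to a double bond. C5 keeps its double bond to oxygen, so C5 now carries two double bonds, and that end of the chain is a ketene. C4-C8 rises to a double bond. C7-C4 drops to a single bond. That puts all four ring bonds among the bonds that change, while the bonds to fluorine, to the furan ring and to the carbonyl oxygen stay as drawn. The furan ring itself is the same on both sides. C8 has three neighbours in the product, and its stereocentre is gone. The drawing of the product also fixes the geometry of the C4-C8 double bond: fluorine stands trans to C7, and the furan ring stands cis to it. So this step turns a ring ketone into an open-chain ketene with fluorine and the furan ring both on C8.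

No structure was relaxed in a solvent: each number there rests on single points at the gas-phase geometries and is set against the gas phase; energies are electronic, at B3LYP-D3(BJ)/def2-SVP, the barrier counted from the minimum at the reactant end of the path; 0.5 kcal/mol or less counts as about the same. The calculation gives the ring opening a barrier of 21.3 kcal/mol in the gas phase. The conductor-like model raises the barrier by 1.3 kcal/mol in acetonitrile and raises it by 0.7 kcal/mol in toluene. SMD raises the barrier by 1.5 kcal/mol in acetonitrile and raises it by 1.1 kcal/mol in toluene. Which of the two continuum models is used, the conductor-like one or SMD, moves the barrier by no more than 0.5 kcal/mol for either solvent. The charges are IAO charges. The labelled atoms are the ring carbons as drawn, C5 the carbonyl carbon, C7 and C4 the ring's alkene carbons and C8 the carbon bearing fluorine and the furan ring; at them C5-C8 breaks, C5-C7 and C4-C8 rise to double bonds, and C7-C4 drops to a single bond. Signs aside, the labelled atoms bear about as much charge at the transition state as at the reactant end of the path: within 0.10 e. Of every 100 of the 8,461 steps computed alike whose labelled atoms bear about as much charge, signs aside, at the transition state, within 0.10 e, acetonitrile in the conductor-like model lowers the barrier in 54, leaves it about the same in 33 and raises it in 13: this step is one of the 13 with the higher barrier; in SMD acetonitrile raises this step's barrier.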